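`COC(=O)c1cs[c:9]([N:8]=[N+:6]=[N-:1])[n:4]1`

Start with what is actually drawn, and claim nothing beyond it. The reactant has a five-membered ring holding one sulfur and one nitrogen. An ester group sits on the ring carbon next to the ring nitrogen, N4. The other neighbour of N4 is C9, the ring carbon between nitrogen and sulfur, and C9 carries the azide group. That group is an open chain of three nitrogens, N8, N6 and N1, with N8 bonded to C9 and N1 at the free end. Its formal charges are plus on N6 and minus on N1.

Now the two sides of the step: `COC(=O)c1cs[c:9]([N:8]=[N+:6]=[N-:1])[n:4]1>>COC(=O)c1cs[c:9]2[n:8][n:6][n:1][n:4]12`

As drawn, from left to right, this step is an azide-tetrazole ring closure.

Lay the two drawings side by side and read off what differs. The free end of the chain is now bonded to the ring nitrogen: N4-N1 forms. The product has a second five-membered ring, fused to the old one and built from four nitrogens and one carbon. The formal charges of the azide group are gone from the drawing. The ester group and the sulfur stand where they stood.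

A drawing is only a start, and it leaves open what has to be known. How far apart are N4 and N1 along the path? Where on the path is the summit? How high is it? And where does the product end lie relative to the reactant end? Each question needs a number of its own, and each number needs a convention. So, for the energies: what follows is electronic energy at B3LYP-D3(BJ)/def2-SVP in the gas phase wherever nothing else is named, with each barrier counted from the minimum at the reactant end of the path. Likewise, the bond orders are of Wiberg's kind, in the IAO basis.

The atoms to watch are N4 and N1, the pair that the drawn product joins. At 3% of the stretch of the path in which the bonds change the electronic energy at B3LYP-D3(BJ)/def2-SVP in the gas phase is 17.7 kcal/mol above the minimum at the reactant end of the path, with N4-N1 at 2.40 Å (bond order 0.11).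

Where, then, is the summit on that same stretch? The transition state lies at 50% of the stretch of the path in which the bonds change. A position alone still needs judging against the changes in the bonds. Judged by how far the bond changes have come, the transition state is early. And what of the new bond, taken by itself, on that scale? N4-N1 is half changed at 59% of the stretch of the path in which the bonds change.

How high is the summit? The calculation finds a barrier in electronic energy above the minimum at the reactant end of the path at B3LYP-D3(BJ)/def2-SVP in the gas phase that comes to 24.8 kcal/mol. One number from one method deserves a second opinion, and beside it stands a barrier in electronic energy above the minimum at the reactant end of the path at ωB97M-V/def2-TZVP//B3LYP-D3(BJ)/def2-SVP in the gas phase that comes to 22.6 kcal/mol.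

A sceptic also asks whether the climb is one climb. Does the path have a single stage, or does it pause somewhere on the way? The path has a single stage.

Beyond the summit, the thing to look at is again the gap between the same two nitrogens, and the bond order that goes with it. At 75% of the stretch of the path in which the bonds change the electronic energy at B3LYP-D3(BJ)/def2-SVP in the gas phase is 21.0 kcal/mol above the minimum at the reactant end of the path, with N4-N1 at 1.66 Å (bond order 0.82).

At 75% of that stretch the path is not yet at its end: the energy there lies 13.0 kcal/mol above the minimum at the product end of the path. The step as a whole carries a reaction energy in electronic energy between the minima at the two ends of the path at B3LYP-D3(BJ)/def2-SVP in the gas phase that comes to 8.0 kcal/mol.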